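How high is the pass that joins these two molecules into a ring, and which of them gives up charge on the way?

The step as drawn: `CCC[C:6]#[N+:4][S-:8].C[C:5](CC(F)(F)F)=[O:3]>>CCC[C:6]1=[N:4][S:8][O:3][C@:5]1(C)CC(F)(F)F`.

As drawn, from left to right, this step is a 1,3-dipolar cycloaddition of a nitrile sulfide to a carbonyl group. This way round is one of two ways in which these two partners could add; calculation alone does not settle which way such partners take in an experiment.

Partner A is `CCC[C:6]#[N+:4][S-:8]`, which bears N4, C6 and S8, and partner B is `C[C:5](=[O:3])CC(F)(F)F`, which bears O3 and C5. In partner A, N4 carries a formal positive charge and S8 a formal negative one. C6 carries a propyl chain. In partner B, C5 carries a methyl group and a methylene that leads to the trifluoromethyl group.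

The product is a five-membered ring. Two bonds form, C6-C5 and S8-O3, and nothing on the drawing breaks outright. C5-O3 drops to a single bond, and C6-N4 is drawn triple on the left and double on the right.

How long are the new bonds at the saddle point? The optimised structure has C6-C5 at 1.99 Å and S8-O3 at 2.39 Å at the transition state. For what follows, the charges are IAO charges and the bond orders are of Wiberg's kind, in the IAO basis, at B3LYP-D3(BJ)/def2-SVP.

How far has each new bond come? The bond order of S8-O3 at the transition state, 0.30, is smaller than that of C6-C5, 0.44. Put as progress, C6-C5 stands at 46% of its change in bond order at the transition state, and S8-O3 stands at 35% of its change in bond order. The two forming bonds have made 41% of their change in bond order on average, with a synchronicity of 0.86 at the transition state. This is a central transition state.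

What has become of the old multiple bonds at this point? The calculation has a C6-N4 bond order of 2.02 at the transition state and a C5-O3 bond order of 1.48.

Is there an intermediate to look for? The path has a single stage.

Now the direction of charge flow. Partner A has given up 0.24 e of charge at the transition state, and partner B has taken up 0.24 e of charge at the transition state. On sulfur, the calculation has S8 with a charge of -0.16 e at the reactant end of the path, then S8 with a charge of 0.26 e at the transition state. And the frontier orbitals? The gap from the HOMO of partner B to the LUMO of partner A at B3LYP-D3(BJ)/def2-SVP, 7.1 eV, is larger than the gap from the HOMO of partner A to the LUMO of partner B at B3LYP-D3(BJ)/def2-SVP, 4.6 eV.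

What does it cost to bend each partner into shape? From here on energies come in: unless something else is named, barriers are counted from the separated molecules and given in electronic energy, in the gas phase, at B3LYP-D3(BJ)/def2-TZVP//B3LYP-D3(BJ)/def2-SVP. The electronic distortion energy of partner A at B3LYP-D3(BJ)/def2-SVP in the gas phase, 22.9 kcal/mol, is larger than that of partner B, 15.3 kcal/mol. Against that cost stands an electronic interaction energy of -21.8 kcal/mol between the two distorted partners at the transition state at B3LYP-D3(BJ)/def2-SVP in the gas phase.

So how high is the pass? The calculation finds a barrier that comes to 19.4 kcal/mol in electronic energy above the separated molecules at B3LYP-D3(BJ)/def2-TZVP//B3LYP-D3(BJ)/def2-SVP in the gas phase.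

Where does the step end? It closes with a reaction energy that comes to -11.6 kcal/mol in electronic energy between the separate, relaxed molecules of the two sides at B3LYP-D3(BJ)/def2-TZVP//B3LYP-D3(BJ)/def2-SVP in the gas phase. For steps of this kind the more reliable ωB97M-V/def2-TZVP puts the reaction energy about 11 kcal/mol lower than B3LYP-D3(BJ)/def2-TZVP does, which would make it about -23 kcal/mol for this step.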